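Take the two molecules on the left and see which groups sit on or next to their reacting atoms: `c1ccc([N+:7](=[CH2:8])[O-:3])cc1.CC/[CH:1]=[CH:5]/C=O>>CC[C@H:1]1[CH2:8][N:7](c2ccccc2)[O:3][C@@H:5]1C=O`. As drawn, from left to right, this step is a 1,3-dipolar cycloaddition of a nitrone to an alkene.

Start with the nitrone. What does it carry? C8 is a methylene end with two hydrogens, and it is double-bonded to N7. N7 bears the formal positive charge and a phenyl ring, and it is singly bonded to O3, which bears the formal negative charge.

Now the alkene, which is also an aldehyde. Which groups sit on its double bond, C1-C5? C1 carries an ethyl group and one hydrogen. C5 carries a formyl group and one hydrogen. You can read off the drawing that the ethyl and formyl groups stand trans across C1-C5.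

Turn to the right-hand side. What is new there? One molecule stands in place of two. C8-C1 is a new bond, joining the methylene end of the nitrone to the carbon with the ethyl group. O3-C5 is a new bond, joining the nitrone oxygen to the carbon with the formyl group. And what is gone? Each of the two drawn double bonds loses its second bond: C8-N7 drops to a single bond, and C1-C5 drops to a single bond. The formal charges on N7 and O3 are gone as well. The product holds a ring of five atoms, in the order O3, N7, C8, C1, C5. C1 and C5 are stereocentres, each drawn with a defined configuration.

Both levels are run on one set of geometries, from B3LYP-D3(BJ)/def2-SVP; all energies are electronic energies in the gas phase; each reaction energy is taken between the separate, relaxed molecules of the two sides. The reaction energy of this step is -31.3 kcal/mol at B3LYP-D3(BJ)/def2-SVP, -23.4 kcal/mol at B3LYP-D3(BJ)/def2-TZVP, a shift of +7.9 kcal/mol. Over 482 counted steps of this class, the median shift is +7.3 kcal/mol, with eight of ten between +6.2 kcal/mol and +8.4 kcal/mol; this step is among those counted and lies inside that span. As to a further step of the class, its reaction energy at B3LYP-D3(BJ)/def2-SVP plus 7.3 kcal/mol stands for the one at B3LYP-D3(BJ)/def2-TZVP, usually to within 1.1 kcal/mol, as far as that span reaches from the median; such a margin covers the move from one level to the other and says nothing of the error left at the second. Applied to this step, the rule turns -31.3 kcal/mol into -24.0 kcal/mol (plus 7.3 kcal/mol), where B3LYP-D3(BJ)/def2-TZVP gives -23.4 kcal/mol; the difference, 0.6 kcal/mol, is inside the margin.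

How often such an estimate holds was counted on some computed cases of the class; for further cases it may hold less often.

For steps of this kind the more reliable ωB97M-V/def2-TZVP puts the reaction energy about 12 kcal/mol lower than B3LYP-D3(BJ)/def2-TZVP does, which would make it about -35 kcal/mol for this step.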